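How high is the barrier for this step? Start with the drawing.

`[Rh+2:4]<-1<-2<-3<-4([O:3]C(=[O:5])C(C)(C)C)(<-[cH]5[cH-]1[cH]2[cH]3[cH]54)<-[n:2]1cccc(c1-c1[cH:1]c2n(CCCC2)n1)C>>[Rh+2:4]<-1<-2<-3<-4<-5([c:1]6c7CCCCn7nc6-c6[n:2]5cccc6C)(<-[O:3]=C([OH:5])C(C)(C)C)<-[cH]5[cH]4[cH]3[cH-]1[cH]52`

The geometries and energies were obtained with the neural network potential OrbMol v2. The drawing needs a little decoding first: arrows in the drawing mark atoms through which ligands lend electrons to the metal, and neighbouring carbons with arrows are held side-on as one unit. At the start Rh4 holds cyclopentadienyl and pivalate. The third ligand is a pyridine held through N2, with a methyl group on its ring. The carbon beside N2 carries a five-membered ring with two adjacent nitrogens, and that ring is fused to a saturated six-membered ring. C1 is the only carbon of the five-membered ring bearing a hydrogen, H1. In the pivalate, behind its tert-butyl group, O3 is the oxygen on Rh4 and O5 is the carbonyl oxygen.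

By the drawing, Rh4-C1 and H1-O5 form, and C1-H1 breaks. As drawn, the step is a metalation of an aromatic carbon by rhodium, with the proton passed to a bound carboxylate. In the end structure a five-membered ring runs through Rh4, N2 and C1, and the new acid stays on the metal through O3. Cyclopentadienyl stays on Rh4 throughout, and the methyl group and the fused rings ride along.

The drawing leaves a few things open. Where is C1 before the step begins? At the start C1 is within reach of Rh4, a contact that is not drawn. What is the carboxylate doing at the start? The start is the form with one arm of the carboxylate free, and the cost of reaching it from the chelate is left out. And what is the overall charge? The system is a singly charged cation, taken without a counterion.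

Now the shape at the three points, one contact at a time. Rh4-C1 is 2.31 Å in the first minimum, 2.12 Å at the transition state and 2.02 Å in the second minimum. C1-H1 is 1.08 Å in the first minimum and 1.29 Å in the transition structure. H1-O5 is 1.33 Å at the transition state and 0.99 Å in the second minimum. Does H1 travel in a line between its old and new partners? The angle C1-H1-O5 measures 175° in the transition state. What happens to the oxygen that stays on the metal? At the saddle point Rh4-O3 reads 2.06 Å; it is 2.02 Å in the first minimum and 2.13 Å in the second minimum. Two angles at the metal finish the picture: the angle O3-Rh4-C1 measures 96° at the saddle point, and at the transition state the angle N2-Rh4-C1 is 78°, in the second minimum 78°.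

OrbMol v2 aims to copy ωB97M-V/def2-TZVPD, and a small network taught at that level on like steps corrected the electronic energies. With that in hand, back to the opening question. Numbers mean gas-phase electronic energy, counted from the starting minimum. The step takes a climb of 7.9 kcal/mol to the saddle point. A single starting conformer underlies the barrier. The end lies 6.1 kcal/mol below the start. Zero-point energy is missing from the electronic energies, while a hydrogen moves in this step. The other steps of the cycle were left out.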